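In the pyrone `COC(=O)[c:8]1c(=O)o[cH:1][cH:2][cH:6]1`, C8 carries the methyl ester group and is bonded to the lactone carbonyl carbon, whereas C1 carries the ring oxygen and one hydrogen. In the alkene `c1coc([CH:4]=[CH2:9])c1`, C4 bears the furan ring and C9 is a methylene end with no substituent. The step as drawn is `COC(=O)[c:8]1c(=O)o[cH:1][cH:2][cH:6]1.c1coc([CH:4]=[CH2:9])c1>>COC(=O)[C@@:8]12C(=O)O[C@@H:1]([CH:2]=[CH:6]1)[C@H:4](c1ccco1)[CH2:9]2`. The step drawn here, read from left to right, is a Diels-Alder reaction of a 2-pyrone with an alkene.

The ester-bearing C8 is joined to the methylene end C9, and the oxygen-bearing C1 to the furan-bearing C4. Two bonds form, C8-C9 and C1-C4. C9-C4 drops to a single bond, C8-C6 and C2-C1 each drop to a single bond, and C6-C2 rises to a double bond. The drawing fixes which atoms change partners, but it assigns no height to the saddle point between the two ends. How high is that saddle point? From which starting point is its height counted? How far does the number depend on the method applied to the same structures?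

From here on, what follows is electronic energy at ωB97M-V/def2-TZVP on geometries from B3LYP-D3(BJ)/def2-SVP in the gas phase wherever nothing else is named, with each barrier counted from the separated molecules. For this saddle point, the calculation gives a 19.7 kcal/mol barrier in electronic energy above the separated molecules at ωB97M-V/def2-TZVP//B3LYP-D3(BJ)/def2-SVP in the gas phase.

Two partners offer a second starting point, the complex that they form, and from that zero the same saddle point stands at a 26.8 kcal/mol barrier in electronic energy above the complex of the two partners at ωB97M-V/def2-TZVP//B3LYP-D3(BJ)/def2-SVP in the gas phase. This complex is the minimum at the reactant end of the path. Between the two zeros lies a gap: counted from the complex of the two partners the barrier in electronic energy at B3LYP-D3(BJ)/def2-SVP in the gas phase is 9.1 kcal/mol higher than counted from the separated molecules. Keep basis-set superposition in mind: with a double-zeta basis, partners that sit close use each other's basis functions, so the complex and the saddle point both come out a few kcal/mol too low relative to the separated molecules.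

The remaining question concerns the method applied to the fixed structures, with the saddle point itself unchanged. Across the methods, the barrier in electronic energy above the separated molecules in the gas phase, always with the saddle point and the minima on both sides as optimised at B3LYP-D3(BJ)/def2-SVP, comes to 15.7 kcal/mol at B3LYP-D3(BJ)/def2-SVP, 27.7 kcal/mol at B3LYP/6-31G(d), 20.2 kcal/mol at B3LYP-D3(BJ)/def2-TZVP, 16.5 kcal/mol at M06-2X/6-31G(d) and 19.7 kcal/mol at ωB97M-V/def2-TZVP.

These entries can also be read one at a time as shifts. For the entry at the top of that spread, going from B3LYP-D3(BJ)/def2-SVP to B3LYP/6-31G(d)//B3LYP-D3(BJ)/def2-SVP, in electronic energy in the gas phase, raises the barrier, counted from the separated molecules, by 12.0 kcal/mol. Two further comparisons run the same way: going from B3LYP-D3(BJ)/def2-SVP to B3LYP-D3(BJ)/def2-TZVP//B3LYP-D3(BJ)/def2-SVP, in electronic energy in the gas phase, raises the barrier, counted from the separated molecules, by 4.5 kcal/mol, and going from B3LYP-D3(BJ)/def2-SVP to M06-2X/6-31G(d)//B3LYP-D3(BJ)/def2-SVP, in electronic energy in the gas phase, moves the barrier, counted from the separated molecules, by 0.8 kcal/mol, which counts as about the same.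

The path ends at the bridged product `COC(=O)[C@]12C=C[C@H](OC1=O)[C@H](c1ccco1)C2`. The geometry method returns a -12.4 kcal/mol reaction energy in electronic energy between the minima at the two ends of the path at B3LYP-D3(BJ)/def2-SVP in the gas phase. The step has a -21.8 kcal/mol reaction energy in electronic energy between the minima at the two ends of the path at ωB97M-V/def2-TZVP//B3LYP-D3(BJ)/def2-SVP in the gas phase.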